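The question is what has to change between the labelled atoms of the step `[C-:6]#[O+:5].[H]/N=[C:7]1/C(C)N[N:2]1C>>[H]/N=[C:7]1/C(C)N[N:2](C)[C:6]1=[O:5]`, and where its barrier stands between two kinds of calculation, among the steps of its class and for a next step of that class. What changes in this step is this: a carbon-carbon bond forms, a carbon-nitrogen bond forms, a carbon-nitrogen bond breaks and a carbon-oxygen triple bond becomes a double bond; the class of this step holds steps that start from two molecules, taken from a public data set and computed anew, that share one pattern of such changes with it. For the class it counts which bonds change and which of them share an atom, nothing else in the molecules; no member has more than 10 non-hydrogen atoms.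

The bonds to be made are C6-C7 and N2-C6, and the bond to be broken is N2-C7. One molecule is carbon monoxide, which supplies C6, drawn with a formal negative charge, and O5, drawn with a formal positive charge. The other molecule is a four-membered ring of two adjacent nitrogens and two carbons. N2 is one of these nitrogens and bears a methyl group, and its nitrogen neighbour in the ring carries a hydrogen. C7, the ring carbon bonded to N2, has an exocyclic double bond to an imine nitrogen that carries a hydrogen. The other ring neighbour of C7 is a carbon bearing a methyl group and a hydrogen. At the saddle point C6, C7 and N2 form a three-membered ring, and O5 lies outside it. What is new in the product is a five-membered ring holding a carbonyl group: C6 stands between N2 and C7 and bears O5 by a double bond.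

Gas phase, electronic energies, barriers from the separated molecules; the geometries come from B3LYP-D3(BJ)/def2-SVP. From B3LYP-D3(BJ)/def2-SVP to ωB97M-V/def2-TZVP this step's barrier goes from 50.9 kcal/mol to 60.4 kcal/mol: by +9.5 kcal/mol. The class's own record, 68 steps computed alike: a median move of +8.7 kcal/mol, eight of ten from +6.4 kcal/mol to +11.5 kcal/mol: this step lies inside that span. For a next step of this class computed alike, add the class's median to its barrier at B3LYP-D3(BJ)/def2-SVP and allow 2.8 kcal/mol either way for the barrier at ωB97M-V/def2-TZVP: eight of ten or more of the counted steps lay inside. Taken as it is, this step's barrier at B3LYP-D3(BJ)/def2-SVP misses the one at ωB97M-V/def2-TZVP by 9.5 kcal/mol; once the median is added the distance is 0.8 kcal/mol (the sum: 59.6 kcal/mol): within the allowance. This step is one of the 68 steps counted.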